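`Clc1cccc([C@H:1]2[CH:6]=[CH:2][O:7]2)c1>>Clc1cccc(/[CH:1]=[CH:6]/[CH:2]=[O:7])c1`

`C[Si](C)(C)[C@H:1]1[CH:6]=[CH:2][O:7]1>>C[Si](C)(C)/[CH:1]=[CH:6]/[CH:2]=[O:7]`

The two reactions shown share their class: either one, taken from left to right as drawn, is a four-electron ring opening of a 2H-oxete.

The single change between the two structures is the group on C1: a 3-chlorophenyl group in the 3-chlorophenyl member, a trimethylsilyl group in the trimethylsilyl member. On the left-hand side of each reaction stands a four-membered ring that holds one oxygen atom and one carbon-carbon double bond. On the right-hand side stands an open chain of three carbon atoms that ends in an aldehyde, drawn trans across its carbon-carbon double bond. The bond changes are the same in both members. O7-C1 breaks, and with it the ring is gone. C6-C1 rises to a double bond, O7-C2 rises to a double bond, and C2-C6 drops to a single bond. The varied group stands directly on C1, an atom whose bonds change, on both sides of each reaction. It is attached there through a ring carbon in the 3-chlorophenyl member and through silicon in the trimethylsilyl member. The chlorine atom of the 3-chlorophenyl member lies further off, at the meta position of the phenyl ring.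

A difference of 1.0 kcal/mol or less is too close to call; above that, the lower reaction energy is the more negative or less positive one; the same structures, optimised at B3LYP-D3(BJ)/def2-SVP, are used for both kinds of energy, and the harmonic frequencies come from that level; the reaction energies compared come from the single level B3LYP-D3(BJ)/def2-SVP, for the gas phase; both reaction energies are defined alike: the difference between the reactant and the product, each at its lowest located minimum, with the left-hand side subtracted; each free energy is that of ideal gases at 1 atm and 298.15 K.

The 3-chlorophenyl member's reaction energy in electronic energy amounts to -33.7 kcal/mol, the trimethylsilyl member's to -30.5 kcal/mol; the two differ by 3.2 kcal/mol, with the 3-chlorophenyl member the lower.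

In free energy the reaction energy of the 3-chlorophenyl member is -34.3 kcal/mol and that of the trimethylsilyl member -31.7 kcal/mol: the 3-chlorophenyl member is lower in reaction energy by 2.6 kcal/mol.

Subtracting the 3-chlorophenyl member's reaction energy from the trimethylsilyl member's gives the energy of a formal exchange: the trimethylsilyl member's reaction forwards, the 3-chlorophenyl member's backwards.

As the kind of energy changes, the 3-chlorophenyl member's reaction energy shifts by -0.6 kcal/mol, the trimethylsilyl member's by -1.2 kcal/mol; with its sign, the difference is +3.2 kcal/mol before and +2.6 kcal/mol after the change, 0.6 kcal/mol apart.

The count for this class covers 368 pairs built from 264 reactions: a pair's difference changes by a median of 0.4 kcal/mol, against 1.4 kcal/mol for a reaction energy alone, both as sizes; in eight pairs out of ten the change is 0.7 kcal/mol or less; of 303 pairs with a lower member in electronic energy, that member is still the lower in free energy in 290, the other one in none, and the call is too close in 13; that count includes this pair.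

If a further pair from the class is to be judged, estimate the difference in free energy by the one in electronic energy; eight times out of ten the two lie within 0.7 kcal/mol; the lower member stays the lower in 290 of 303 pairs that can be ranked; one reaction energy alone shifts by 1.4 kcal/mol in the median, at least double the 0.4 kcal/mol of a difference; what is measured is the change of the kind of energy, not the error of the harmonic treatment.

This pair's own difference changes by 0.6 kcal/mol between the two settings, within the rule's 0.7 kcal/mol; the ranking is the same both times: the 3-chlorophenyl member lies lower in electronic energy and in free energy.

How often such an estimate holds was counted on some computed cases of the class; for further cases it may hold less often.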